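When people quote the barrier of this step, which number do they mean?

Let us begin with the drawing, because the question only makes sense for a particular step: `CO[C:6](=[CH2:2])[N-:9][N+:4]#[C:3]c1ccoc1>>CO[C:6]1=[N:9][N:4]=[C:3](c2ccoc2)[CH2:2]1`

Read along the chain from one end. C2 is a methylene end, doubly bonded to C6. C6 carries a methoxy group and is joined to N9, which bears the formal negative charge. N9 is joined to N4, which bears the formal positive charge. N4 is triply bonded to C3, and C3 carries a furan ring. The chain therefore runs through five atoms, with C2 at one end and C3 at the other.

The new bond is C3-C2, and it joins those two ends. The product as drawn holds a five-membered ring with two nitrogens in it. In the drawing, C6-C2 drops to a single bond and N9-C6 rises to a double bond. C3-N4 is drawn triple on the left and double on the right.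

As drawn, from left to right, this step is a 1,5-electrocyclisation of an N-vinyl nitrile imine.

That gives us three questions. How high is the saddle point? From where on the reactant side is the height counted? What happens to the number when the structures stay and the level of theory changes?

We need a convention before any energy can be quoted. The setting, unless another is named: electronic energy, ωB97M-V/def2-TZVP//B3LYP-D3(BJ)/def2-SVP, the gas phase, with a barrier measured from the reactant at its lowest located minimum.

On that convention, the calculation finds a barrier of 10.0 kcal/mol above the reactant at its lowest located minimum, in electronic energy at ωB97M-V/def2-TZVP//B3LYP-D3(BJ)/def2-SVP in the gas phase.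

Now for the starting point. A single molecule reacts here, so there are no two partners to pull apart. The reactant side still offers a second zero, the minimum that belongs to this path itself. The same saddle point carries a barrier of 9.9 kcal/mol above the minimum at the reactant end of the path, in electronic energy at ωB97M-V/def2-TZVP//B3LYP-D3(BJ)/def2-SVP in the gas phase.

And the level of theory? Level after level on the same structures (the saddle point and the minima on both sides, from B3LYP-D3(BJ)/def2-SVP), the barrier in electronic energy above the reactant at its lowest located minimum in the gas phase reads 13.2 kcal/mol at B3LYP-D3(BJ)/def2-SVP, 10.4 kcal/mol at B3LYP-D3(BJ)/6-31G(d), 15.1 kcal/mol at M06-2X/def2-TZVP, 13.7 kcal/mol at PBE0-D3(BJ)/def2-SVP and 10.0 kcal/mol at ωB97M-V/def2-TZVP.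

How does each of three levels compare with the level that produced the geometries? With B3LYP-D3(BJ)/def2-SVP as the reference, B3LYP-D3(BJ)/6-31G(d)//B3LYP-D3(BJ)/def2-SVP gives a barrier, counted from the reactant at its lowest located minimum, that is 2.8 kcal/mol lower, in electronic energy in the gas phase. Next, with B3LYP-D3(BJ)/def2-SVP as the reference, M06-2X/def2-TZVP//B3LYP-D3(BJ)/def2-SVP gives a barrier, counted from the reactant at its lowest located minimum, that is 1.9 kcal/mol higher, in electronic energy in the gas phase. Finally, with B3LYP-D3(BJ)/def2-SVP as the reference, PBE0-D3(BJ)/def2-SVP//B3LYP-D3(BJ)/def2-SVP moves the barrier, counted from the reactant at its lowest located minimum, by no more than 0.5 kcal/mol, in electronic energy in the gas phase: the two values count as about the same.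

Where does the step lead?

The step has a -56.9 kcal/mol reaction energy between the minima at the two ends of the path, in electronic energy at ωB97M-V/def2-TZVP//B3LYP-D3(BJ)/def2-SVP in the gas phase.

The same path shows a -45.9 kcal/mol reaction energy between the minima at the two ends of the path, in electronic energy at B3LYP-D3(BJ)/def2-SVP in the gas phase.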